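Given `C=[C:6]([OH:2])[CH:3]1C[O:9]1>>C=[C:6]1[O:9]C[CH:3]1[OH:2]`, the forecaster thought of a swap of two oxygen substituents between two carbons. The reactant holds a three-membered ring of C3, a methylene carbon and O9. C3 is joined to C6, which bears the hydroxyl oxygen O2 and a double bond to a terminal methylene. In the product, C3, C6, O9 and the ring methylene make up a four-membered ring, O2 sits on C3, and the terminal methylene stays on C6. C3-O9 and C6-O2 break, while C3-O2 and C6-O9 form.

The forecaster reasoned that all four bonds would change at once around C3, O9, C6 and O2. The forecaster judged such a four-center exchange to be costly. It reasoned that neither carbon could offer a proper backside trajectory to its incoming oxygen. The oxygens would have to pass through bridging positions with poor directionality. C6 would also have to keep its double bond while swapping substituents. The transition state was thought to be a partly ionic square. The double bond might give C6 some cationic character, and the three-membered ring might help C3-O9 to loosen. Neither aid should make up for the missing smooth orbital pathway. The forecaster concluded that the barrier would lie well above that of an ordinary pericyclic step. It assumed that the two ends would lie close in energy, and that the transition state would sit roughly midway between them. The breaking C6-O2 bond should stretch from its length in the reactant. The forming C6-O9 bond should close from the separation across C3. At a central transition state the two partial bonds should be comparable.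

For the energies, unless something else is named, an energy here is an electronic energy at ωB97M-V/def2-TZVP on geometries from B3LYP-D3(BJ)/def2-SVP in the gas phase, and a barrier is counted from the minimum at the reactant end of the path. The climb through the ring of four reacting atoms comes out as a 92.5 kcal/mol barrier in electronic energy above the minimum at the reactant end of the path at ωB97M-V/def2-TZVP//B3LYP-D3(BJ)/def2-SVP in the gas phase. The blind forecast of 57.0 kcal/mol for the barrier in electronic energy above the minimum at the reactant end of the path at ωB97M-V/def2-TZVP//B3LYP-D3(BJ)/def2-SVP in the gas phase lies 35.5 kcal/mol under the calculated value.

Geometry comes next. The path opens with a C6-O2 distance of 1.36 Å at the reactant end of the path. The optimised structure on the way has a C6-O2 distance of 1.89 Å at the transition state. The forecast of 1.85 Å for C6-O2 is 0.04 Å shorter than the calculated value and counts as a hit. For the new bond at C6, the path ends with a C6-O9 distance of 1.38 Å at the product end of the path. The optimised structure on the way has a C6-O9 distance of 2.33 Å at the transition state. The forecast of 1.90 Å for C6-O9 is 0.43 Å shorter than the calculated value.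

The next question is how far each bond has come. Here by bond order is meant the Wiberg bond order in the IAO basis, by charge the IAO charge, at B3LYP-D3(BJ)/def2-SVP. The computed structure carries a bond order of 0.58 for C3-O2 at the transition state and a bond order of 0.21 for C6-O9. C3-O2 has covered 56% of the way to its product bond order, and C6-O9 has covered 17% of the way to its product bond order. For the two bonds that break, C3-O9 has covered 75% of the way to its product bond order, and C6-O2 has covered 61% of the way to its product bond order. The four forming and breaking bonds have made 53% of their change in bond order on average. As to the place of the saddle point along the path, the blind forecast that the transition state would be central holds: the transition state is central.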